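Every bond survives the step in both molecules: the atoms joined at the start are joined at the finish, and only the arrangement about one carbon-nitrogen bond alters. The first molecule is compound P, `F[C:3]([C:4]([NH:5][c:6]1[cH:2]cccc1Cc1n[nH]c(=O)c2ccccc21)=[O:1])(F)F`, in which N5 carries H5, the ring carbon C6 and the carbonyl carbon C4. The second is compound Q, `C(Nc1cnc(Cl)cc1)(Nc1c[c:10](c(cc1)C)[NH:11][C:12]([c:13]1ccccc1)=[O:9])=O`, in which N11 carries H11, the ring carbon C10 and the carbonyl carbon C12. Each shows a turn about the carbon-nitrogen bond in an N-aryl amide. At the moving part the two are alike in this way: an amide nitrogen bears a hydrogen and a benzene ring, and that ring has a substituent on the carbon beside the one bonded to nitrogen. They differ in the groups attached there: C4 bears a trifluoromethyl group through C3, whereas C12 bears a phenyl ring through C13; the ring carbon beside C6 carries a methylene link, whereas the one beside C10 carries a methyl group. Coordinates and energies were produced by the neural network potential OrbMol v2. C6 and H5 of compound P trade places: C6 is on the side of O1 at the outset, H5 at the finish. At the outset C4-N5 of compound P is 1.35 Å, at the top 1.43 Å, at the finish 1.35 Å, and the group joined through C4-C3 of compound P turns as well. At the top both groups on N5 of compound P lean toward O1, one on each face of the carbonyl plane. The angle sum at N5 of compound P reads about 330° at the top, against 360° at the outset and 360° at the finish. Barriers count from the first minimum, in gas-phase electronic energy. The step costs a 19.1 kcal/mol barrier for compound P. Each barrier comes from one starting conformer only. The end of compound P lies 3.9 kcal/mol above the start. The potential approximates ωB97M-V in def2-TZVPD. At the outset C10 of compound Q stands on the side of O9, and at the finish H11 does. At the outset C12-N11 of compound Q is 1.37 Å, at the top 1.45 Å, at the finish 1.37 Å. The group joined through C10-N11 of compound Q turns as well, and C12-C13 of compound Q turns as well on the way. The second step passes over a barrier of 14.1 kcal/mol for compound Q. Counted from the start, the final form of compound Q is 3.0 kcal/mol higher. From compound Q to compound P the barrier goes up by 5.0 kcal/mol. Compound Q carries, on the far side of its benzene ring, a urea link to a chlorinated pyridine ring, and compound P carries a fused bicyclic lactam at the end of its methylene link. These molecules differ in more than the groups next to the axis. Both accounts use the same points along the step: the outset, the top and the finish. Each molecule has one located saddle point here, and others may exist.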